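In `C=[C:9]1[O:4][C:1](=O)[C@:2]1(C)c1cccnc1>>C=[C:9]=[O:4].C[C:2](c1cccnc1)=[C:1]=O`, C2 carries a methyl group and a pyridine ring, joined through a ring carbon two bonds from the ring nitrogen, and its neighbour C9 carries a methylene group on an exocyclic double bond. As drawn, from left to right, this step is a [2+2] cycloreversion of a 4-alkylidene beta-lactone to two ketenes. The reactant `C=[C:9]1[O:4][C:1](=O)[C@:2]1(C)c1cccnc1` has a ring of four atoms, C1, C2, C9 and O4, in which C1 is a carbonyl carbon bonded to the ring oxygen O4, and C2 is a stereocentre. The C2-C9 bond breaks, and the C1-O4 bond breaks in the same step. The C2-C1 bond rises to a double bond, and the O4-C9 bond rises to a double bond. C9, O4 and the methylene group make up the ketene `C=C=O`. C1 and its carbonyl oxygen, with C2 and its methyl group and pyridine ring, make up the ketene `C[C:2](=[C:1]=O)c1cccnc1`, where the stereocentre at C2 is lost. A barrier is counted from the reactant at its lowest located minimum; no structure was relaxed in a solvent model: each such model acts on the gas-phase geometries as they are; all barriers rest on electronic energies from B3LYP-D3(BJ)/def2-SVP. From the gas phase to a conductor-like polarizable continuum model of acetonitrile this step's barrier goes from 47.6 kcal/mol to 44.6 kcal/mol, a shift of -3.0 kcal/mol with the change of medium. In the class as counted, 55 steps, this change of medium moves the barrier by -4.7 kcal/mol in the median; -7.1 kcal/mol to -2.9 kcal/mol covers eight of ten steps; this step belongs to those counted and lies within that span. Should a further step of the class come up, the barrier in the gas phase less 4.7 kcal/mol serves as the estimate of the one in the conductor-like model of acetonitrile, in most cases within 2.4 kcal/mol (so far does the span reach from its median); such a margin leaves the continuum model's own error aside; with 2.4 kcal/mol of margin on 4.7 kcal/mol, eight cases of ten share the sign of the shift, while its size runs from -7.1 kcal/mol to -2.9 kcal/mol. With this step's own numbers the rule reads 47.6 kcal/mol less 4.7 kcal/mol, or 42.9 kcal/mol, beside 44.6 kcal/mol computed in the conductor-like model of acetonitrile; the gap, 1.7 kcal/mol, lies inside the margin; the barrier in the gas phase, left as it is, lies 3.0 kcal/mol from the value computed in the conductor-like model of acetonitrile.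

How often such an estimate holds was counted on some computed cases of the class; for further cases it may hold less often.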